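`FC(F)(F)[C:1]#[N+:8][O-:5].CS[CH:9]=[CH2:6]`

Five atoms make up the ring in which the bonds change: C1, N8 and O5 of one partner, then C9 and C6 of the other. The first partner is a three-atom chain of carbon, nitrogen and oxygen, with C1 at one end and O5 at the other. The second partner is `[CH2:6]=[CH:9]SC`, whose double bond runs between C6 and C9 and whose methylthio group sits on C9. C1-C6 forms at one end of the chain and O5-C9 forms at the other, C6-C9 drops to a single bond, C1-N8 drops to a double bond, and the ring of the product closes.

Two reactions stand side by side here, and they differ in one group only. That group stands on C1: trifluoromethyl in `[O-:5][N+:8]#[C:1]C(F)(F)F`, ethyl in `CC[C:1]#[N+:8][O-:5]`. The sulfur partner is the same in both. C1 is a reacting atom, and the group is bonded straight to it. O5 lies two bonds away from C1, through N8.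

A chemist planning this ring closure has three plain questions. What does the swap do to the barrier? Does the new bond at C1 look any different at the transition state? And what of the new bond at O5, at the other end of the chain from the group?

To fix the terms, the level is ωB97M-V/def2-TZVP//B3LYP-D3(BJ)/def2-SVP in the gas phase and the energies are given in electronic energy, unless something else is named; a barrier is counted from the separated molecules. In the calculation, going from the ethyl member to the trifluoromethyl member lowers the barrier in electronic energy above the separated molecules at ωB97M-V/def2-TZVP//B3LYP-D3(BJ)/def2-SVP in the gas phase by 3.3 kcal/mol, from 11.3 kcal/mol to 8.0 kcal/mol. The two members also carry a second pair of barriers, where the barrier in electronic energy above the separated molecules at B3LYP-D3(BJ)/def2-SVP in the gas phase for the trifluoromethyl member, 2.2 kcal/mol, is lower than that for the ethyl member, 5.9 kcal/mol. Where does each reaction end up, once the ring is closed? The reaction energy in electronic energy between the separate, relaxed molecules of the two sides at ωB97M-V/def2-TZVP//B3LYP-D3(BJ)/def2-SVP in the gas phase for the trifluoromethyl member, -57.8 kcal/mol, is lower than that for the ethyl member, -50.8 kcal/mol.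

Now the transition states, one bond at a time, starting from the carbon that carries the group. For the progress of the bonds, the bond orders are of Wiberg's kind, in the IAO basis, at B3LYP-D3(BJ)/def2-SVP. The optimised structures have C1-C6 at 2.18 Å and O5-C9 at 2.77 Å at the transition state of the trifluoromethyl member, and the other member has C1-C6 at 2.16 Å and O5-C9 at 2.53 Å at the transition state of the ethyl member. Put the two structures next to each other and the two members are about the same in the C1-C6 distance, the share of its change in bond order that C1-C6 has made and the share of its change in bond order that O5-C9 has made, all at the transition state. On the path as a whole, the transition state is early in both members.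

That leaves O5-C9, at the other end of the chain from the group. O5-C9 at the transition state of the trifluoromethyl member, 2.77 Å, is longer than that bond at the transition state of the ethyl member, 2.53 Å.

Does the O5-C9 distance at the transition state go along with the barrier here?

In this pair the lower barrier in electronic energy above the separated molecules at ωB97M-V/def2-TZVP//B3LYP-D3(BJ)/def2-SVP in the gas phase goes with the longer O5-C9 distance at the transition state.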